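`[Pd+:1](<-[P:4](C)(C)C)(<-[OH:6][B-:5]1(OCCO1)[c:2]1ccc(F)cc1)[c:3]1cccc2N(C)/C(Sc12)=c1/c(n(CC)/c(s1)=C/c1ncccc1)=O`

Both sides of this step keep one frame: Pd1 holds P4, O6 and C3, O6 stays on B5, and C3 stays part of a benzene ring fused to a ring of sulfur and nitrogen, which leads on through a second sulfur ring, bearing an ethyl group and a carbonyl, to a pyridine. We write the step out: `[Pd+:1](<-[P:4](C)(C)C)(<-[OH:6][B-:5]1(OCCO1)[c:2]1ccc(F)cc1)[c:3]1cccc2N(C)/C(Sc12)=c1/c(n(CC)/c(s1)=C/c1ncccc1)=O>>[Pd:1](<-[OH:6][B:5]1OCCO1)([c:2]1ccc(cc1)F)(<-[P:4](C)(C)C)[c:3]1c2c(ccc1)N(/C(=c1\s/c(=C\c3ncccc3)n(c1=O)CC)S2)C`. As drawn, the step is a transmetalation from boron to palladium. On B5 we read O6, the pair of ring oxygens joined by an ethane bridge, and C2, the carbon of a para-fluorophenyl group. P4 belongs to trimethylphosphine. At the start C2 is bound to B5 and already reaches the fourth site on Pd1. C2 leaves B5 for Pd1. OrbMol v2 (a neural network potential) yielded structures and energies. The drawing leaves us some questions. At the top of the path, what faces what around Pd1? How far has C2 travelled there? What happens to the shape at B5 as C2 departs? What does the climb cost, and what does the step give back? We take the arrangement first. Around Pd1, C2 faces P4 and O6 faces C3 at the saddle point. The angle P4-Pd1-C2 is 177° at the saddle point and 177° in the form it reaches. Now we follow the moving carbon. Pd1-C2 comes to 2.14 Å at the saddle, against 2.32 Å in the form it leaves and 2.04 Å in the form it reaches. In the form it leaves C2-B5 is 1.64 Å, at the transition state 2.00 Å. The sum of the three oxygen-boron-oxygen angles at B5 goes from 325° in the form it leaves to 341° in the transition structure and to 360° in the form it reaches. The potential was built to copy ωB97M-V with def2-TZVPD. We turn to the bonds that stay on the metal. In the form it leaves Pd1-P4 is 2.23 Å, at the saddle point 2.29 Å, in the form it reaches 2.36 Å. Pd1-O6 passes from 2.12 Å in the form it leaves to 2.16 Å at the saddle point. Pd1-C3 goes from 1.98 Å through 1.98 Å at the transition state to 1.97 Å. Barriers count from the starting minimum, as gas-phase electronic energy. On that scale we climb an 11.1 kcal/mol barrier. The path began from one initial conformer. The end lies 6.5 kcal/mol below the start. From there we read 17.6 kcal/mol for the reverse step. The earlier and later steps of the cycle were not calculated.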